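One partner, `[CH2:8]=[C:4]=O`, has two hydrogens on its end carbon C8 and an oxygen on its central carbon C4. The other, `C[C:5](=[C:7]=O)[Si](C)(C)C`, has a methyl group and a trimethylsilyl group on its end carbon C5 and an oxygen on its central carbon C7. The drawing joins them: `O=[C:4]=[CH2:8].C[Si](C)(C)[C:5](C)=[C:7]=O>>C[Si](C)(C)[C@:5]1(C)[C:4](=O)[CH2:8][C:7]1=O`.

The step drawn here, read from left to right, is a [2+2] cycloaddition of two ketenes to a cyclobutane-1,3-dione.

What must change can be read off the two sides of the arrow. C8-C7 forms, joining the methylene end of the unsubstituted ketene to the central carbon of the substituted one. C4-C5 forms, joining the central carbon of the unsubstituted ketene to the substituted end of the other. C8-C4 and C5-C7 are double bonds in the ketenes, and each drops to a single bond. The product has a four-membered ring. The oxygens stay on C4 and C7, which become the ring carbonyl carbons. C8 ends as the ring methylene, and C5 ends as the ring carbon bearing the methyl and trimethylsilyl groups.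

Which of the two new bonds should come first? The forecaster reasoned that both groups on C5 release electrons and that silicon in particular makes C5 a soft nucleophilic centre. It thought that silicon would also support positive charge on the neighbouring C7 once C5 pyramidalized. The forecaster expected C4 to be the most electrophilic site of the pair. C4-C5 should therefore form first and give a transient zwitterion-like arrangement. C8-C7 should then close as C8 swings onto C7.

How many stages should that make? The forecaster pictured one transition state with two distinguishable stages: bond formation at C4-C5 through the barrier, then ring closure at C8-C7 on the descending side.

How high should the barrier be, and where should its top lie? The forecaster argued that two cumulenes would have to meet in an orthogonal approach. It reasoned that the methyl and silyl groups would add cost against the incoming ketene. It also expected the leading bond to be a nucleophilic addition that builds separated charge with no solvent to stabilise it. The forecaster judged the transition state to be central, with C4-C5 partly formed and C8-C7 still long.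

Now the path itself. Barriers are counted from the complex of the two partners; unless something else is named they are given in electronic energy, in the gas phase, at B3LYP-D3(BJ)/def2-SVP. Bond orders are Wiberg bond orders in the IAO basis and charges are IAO charges. The atoms to watch are the two pairs that the drawing joins, C8 with C7 and C4 with C5. At 1% of the stretch of the path in which the bonds change the electronic energy at B3LYP-D3(BJ)/def2-SVP in the gas phase is 16.0 kcal/mol above the complex of the two partners, with C8-C7 at 2.39 Å (bond order 0.10), C4-C5 at 3.02 Å (0.01).

Where along this stretch does the energy reach its top? The transition state lies at 33% of the stretch of the path in which the bonds change. At that saddle point the calculation finds a 30.7 kcal/mol barrier in electronic energy above the complex of the two partners at B3LYP-D3(BJ)/def2-SVP in the gas phase. Beside it stands a 33.4 kcal/mol barrier in electronic energy above the complex of the two partners at ωB97M-V/def2-TZVP//B3LYP-D3(BJ)/def2-SVP in the gas phase. As for the height, the blind forecast of 30.0 kcal/mol for the barrier in electronic energy above the complex of the two partners at B3LYP-D3(BJ)/def2-SVP in the gas phase lies 0.7 kcal/mol under the calculated value and counts as a hit. Its place along the path: the blind forecast that the transition state would be central holds: judged by how far the bond changes have come, the transition state is central.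

Now the order of the two bonds. Which one reaches the middle of its change sooner? C8-C7 is half changed at 23% of the stretch of the path in which the bonds change. For the other bond, C4-C5 is half changed at 57% of that stretch. At the transition state, C4-C5 is less advanced than C8-C7. The blind forecast that C4-C5 would change before C8-C7 along the path does not hold: along the path C8-C7 changes before C4-C5.

How many stages does the path have? The forecast that the path would run in two stages does not hold: the path has a single stage.

What remains to be made past the saddle point? The same two pairs of atoms are the place to look again. At 74% of the stretch of the path in which the bonds change the electronic energy at B3LYP-D3(BJ)/def2-SVP in the gas phase is 16.7 kcal/mol above the complex of the two partners, with C8-C7 at 1.54 Å (bond order 0.91), C4-C5 at 1.93 Å (0.67).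

At 74% of that stretch the path is not yet at its end: the energy there lies 37.3 kcal/mol above the minimum at the product end of the path. The step as a whole comes to a -20.6 kcal/mol reaction energy in electronic energy between the minima at the two ends of the path at B3LYP-D3(BJ)/def2-SVP in the gas phase.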